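`CC[C@@H]1[N:7]([CH3:8])[CH2:3]1`

A: What gap separates the two computed barriers of this step, and what allowance does it give me for the next step of its kind?

B: Read the bonds to be made and broken, those among H3, H8, C3, C8 and N7, off the reaction as drawn: `CC[C@@H]1[N:7]([CH3:8])[CH2:3]1>>CC[C@@H]1[N+:7]([CH2-:8])=[CH:3]1.[H][H]`. The steps classed with this one are steps that start from one molecule, taken from two public data sets and computed anew; they share one pattern of bonds with it: a hydrogen-hydrogen bond forms, two carbon-hydrogen bonds break and a carbon-nitrogen single bond becomes a double bond. For the class it counts which bonds change and which of them share an atom, nothing else in the molecule; no member has more than 7 non-hydrogen atoms.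

Now the atoms by name. The reactant is an aziridine, a three-membered ring of one nitrogen and two carbons. The ring nitrogen, N7, carries a methyl group, and C8 is the carbon of that methyl. C3 is the ring's methylene carbon, bonded to N7 and to the ring carbon that bears an ethyl group. H8 is one of the three hydrogens on C8, and H3 is one of the two on C3. The two hydrogens thus come from different carbons, one inside the ring and one outside it, and N7 is bonded to both of those carbons. C8-H8 breaks, C3-H3 breaks and H3-H8 forms, which gives a molecule of hydrogen as the second product. The other product carries what is new: a carbon-nitrogen double bond inside the ring at C3, which now bears one hydrogen; a formal positive charge on N7; and a formal negative charge on C8, which now bears two hydrogens.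

The geometries come from B3LYP-D3(BJ)/def2-SVP; the barriers, electronic energies in the gas phase, count from the minimum at the reactant end of the path. This step's barrier reads 82.4 kcal/mol at B3LYP/def2-SVP and 80.7 kcal/mol at B3LYP-D3(BJ)/def2-SVP, a move by -1.7 kcal/mol. Its class, 49 steps computed alike, has a median of -1.6 kcal/mol for that change, with eight of ten from -2.1 kcal/mol to -1.2 kcal/mol: this step lies inside that span. An estimate for a next step of the class computed alike: its barrier at B3LYP/def2-SVP and the class's median on top, 0.5 kcal/mol either way, for the barrier at B3LYP-D3(BJ)/def2-SVP; eight of ten or more of the counted steps bear that out. Left as it stands, this step's 82.4 kcal/mol at B3LYP/def2-SVP lies 1.7 kcal/mol from its barrier at B3LYP-D3(BJ)/def2-SVP; once the median is added the distance is 0.1 kcal/mol (the sum: 80.8 kcal/mol): within the allowance. This step is itself among the 49 steps counted.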